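`C[C@@H]1[C@@H](C(F)(F)F)[C@@H:9]2[C:8](=O)[O:5][C@H:1]1[CH:3]=[CH:4]2`

Two bonds have to break, C9-C8 and C1-O5, and none has to be made as drawn. I write the step down: `C[C@@H]1[C@@H](C(F)(F)F)[C@@H:9]2[C:8](=O)[O:5][C@H:1]1[CH:3]=[CH:4]2>>O=[C:8]=[O:5].C[C@@H]1[C@@H](C(F)(F)F)[CH:9]=[CH:4][CH:3]=[CH:1]1`. C8 carries the carbonyl oxygen and O5, and this two-atom bridge links C9 to C1 across a six-membered carbon ring. The bridge goes off as carbon dioxide, and O5-C8 rises to a double bond. In the ring, C9-C4 rises to a double bond, C3-C1 rises to a double bond, and C4-C3 drops to a single bond. The methyl and trifluoromethyl groups stay on their two neighbouring ring carbons.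

As drawn, from left to right, this step is a retro-Diels-Alder loss of carbon dioxide from the bicyclic adduct of a 2-pyrone and an alkene.

Now my questions. How high is the saddle point? What is the reaction energy, and which sign does it carry? How far do these numbers differ from level to level? The saddle point and the minima on both sides were optimised at B3LYP-D3(BJ)/def2-SVP, and every other level is a single point on those geometries. The setting, unless another is named: electronic energy, B3LYP-D3(BJ)/def2-SVP, the gas phase, with a barrier measured from the reactant at its lowest located minimum.

I start with the geometry's own level. The step carries a barrier of 31.6 kcal/mol above the reactant at its lowest located minimum, in electronic energy at B3LYP-D3(BJ)/def2-SVP in the gas phase. For the whole step I have a reaction energy of -2.0 kcal/mol between the separate, relaxed molecules of the two sides, in electronic energy at B3LYP-D3(BJ)/def2-SVP in the gas phase.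

Take away the dispersion term and I am at B3LYP/def2-SVP. That level gives a barrier of 32.0 kcal/mol above the reactant at its lowest located minimum, in electronic energy at B3LYP/def2-SVP//B3LYP-D3(BJ)/def2-SVP in the gas phase. Its figure for the two sides is a reaction energy of -8.2 kcal/mol between the separate, relaxed molecules of the two sides, in electronic energy at B3LYP/def2-SVP//B3LYP-D3(BJ)/def2-SVP in the gas phase. What does the dispersion term do here? At B3LYP-D3(BJ)/def2-SVP, in electronic energy, the D3(BJ) dispersion term moves the barrier, counted from the reactant at its lowest located minimum, by 0.4 kcal/mol: the two values count as about the same.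

I move on to PBE0-D3(BJ)/def2-TZVP. On those geometries it yields a barrier of 35.2 kcal/mol above the reactant at its lowest located minimum, in electronic energy at PBE0-D3(BJ)/def2-TZVP//B3LYP-D3(BJ)/def2-SVP in the gas phase. Beside it stands a reaction energy of 0.5 kcal/mol between the separate, relaxed molecules of the two sides, in electronic energy at PBE0-D3(BJ)/def2-TZVP//B3LYP-D3(BJ)/def2-SVP in the gas phase. I note the shift: going from B3LYP-D3(BJ)/def2-SVP to PBE0-D3(BJ)/def2-TZVP//B3LYP-D3(BJ)/def2-SVP, in electronic energy in the gas phase, raises the barrier, counted from the reactant at its lowest located minimum, by 3.6 kcal/mol.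

Next I take ωB97X-D/def2-TZVP. On the same structures I get a barrier of 36.4 kcal/mol above the reactant at its lowest located minimum, in electronic energy at ωB97X-D/def2-TZVP//B3LYP-D3(BJ)/def2-SVP in the gas phase. The two sides stand at a reaction energy of -4.5 kcal/mol between the separate, relaxed molecules of the two sides, in electronic energy at ωB97X-D/def2-TZVP//B3LYP-D3(BJ)/def2-SVP in the gas phase. Against the starting level, going from B3LYP-D3(BJ)/def2-SVP to ωB97X-D/def2-TZVP//B3LYP-D3(BJ)/def2-SVP, in electronic energy in the gas phase, raises the barrier, counted from the reactant at its lowest located minimum, by 4.8 kcal/mol.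

Then ωB97M-V/def2-TZVP. Here the saddle point comes out with a barrier of 38.3 kcal/mol above the reactant at its lowest located minimum, in electronic energy at ωB97M-V/def2-TZVP//B3LYP-D3(BJ)/def2-SVP in the gas phase. The whole step has a reaction energy of -0.8 kcal/mol between the separate, relaxed molecules of the two sides, in electronic energy at ωB97M-V/def2-TZVP//B3LYP-D3(BJ)/def2-SVP in the gas phase. I write down this shift too: going from B3LYP-D3(BJ)/def2-SVP to ωB97M-V/def2-TZVP//B3LYP-D3(BJ)/def2-SVP, in electronic energy in the gas phase, raises the barrier, counted from the reactant at its lowest located minimum, by 6.7 kcal/mol.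

One level remains, M06-2X/6-31G(d). It assigns the step a barrier of 40.8 kcal/mol above the reactant at its lowest located minimum, in electronic energy at M06-2X/6-31G(d)//B3LYP-D3(BJ)/def2-SVP in the gas phase. For the two sides it has a reaction energy of 4.2 kcal/mol between the separate, relaxed molecules of the two sides, in electronic energy at M06-2X/6-31G(d)//B3LYP-D3(BJ)/def2-SVP in the gas phase. The last shift I note: going from B3LYP-D3(BJ)/def2-SVP to M06-2X/6-31G(d)//B3LYP-D3(BJ)/def2-SVP, in electronic energy in the gas phase, raises the barrier, counted from the reactant at its lowest located minimum, by 9.2 kcal/mol.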